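`CC(=O)c1ccc(/[N:9]=[C:7](\C)[O:2][C:5](C)=O)cc1>>CC(=O)c1ccc([N:9]([C:5](C)=O)[C:7](C)=[O:2])cc1`

`COC/[N:9]=[C:7](\C)[O:2][C:5](C)=O>>COC[N:9]([C:7](C)=[O:2])[C:5](C)=O`

The pair shown is made of two reactions of a single class: from left to right as drawn, a Mumm rearrangement each time.

Same in both reactions: the reacting chain, and that's what I should look at. Each left-hand side is one molecule in which N9 is double-bonded to C7, C7 carries a methyl group and a single bond to O2, and O2 is bonded to C5, the carbonyl carbon of an acetyl group. Each right-hand side is again one molecule, with two acetyl groups on N9: C5 is the carbonyl carbon of one and C7 of the other, and O2 is now the carbonyl oxygen on C7.

Bond bookkeeping, valid for both: the N9-C5 bond is new on the right-hand side, and O2-C5 breaks. C7-O2 rises to a double bond, and C7-N9 drops to a single bond.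

The one changed group is the one on N9. In the 4-acetylphenyl member, a ring carbon of the benzene ring is bonded to N9, and the ring's own acetyl group stands para to that carbon. In the methoxymethyl member, a methylene carbon is bonded to N9 and carries the methoxy oxygen. Either way the group sits directly on an atom whose bonds change. On the left-hand side it shares N9 with C7 alone; on the right-hand side it shares N9 with both C7 and C5.

The level B3LYP-D3(BJ)/def2-SVP and the gas phase are common to the four reaction energies; structures are not part of the comparison: reactants and products are those of B3LYP-D3(BJ)/def2-SVP, and so are the harmonic frequencies; right-hand side less left-hand side, taken between the reactant and the product, each at its lowest located minimum: that is either member's reaction energy; lower means more negative or less positive, and a lower member is named only where the two differ by more than 1.0 kcal/mol; the conditions behind a free energy are an ideal gas at 1 atm for each molecule, and 298.15 K.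

In electronic energy, -13.0 kcal/mol is computed as the reaction energy of the 4-acetylphenyl member, -20.4 kcal/mol as that of the methoxymethyl member; the difference comes to 7.4 kcal/mol, and the lower value belongs to the methoxymethyl member.

For the reaction energy in free energy the calculation returns -11.5 kcal/mol for the 4-acetylphenyl member and -18.0 kcal/mol for the methoxymethyl member; the difference comes to 6.5 kcal/mol, and the lower value belongs to the methoxymethyl member.

The methoxymethyl member's reaction energy less the 4-acetylphenyl member's equals the energy of an exchange on paper, in which the methoxymethyl member's reaction runs forwards and the 4-acetylphenyl member's backwards.

The step from electronic energy to free energy changes the reaction energy of the 4-acetylphenyl member by +1.5 kcal/mol and that of the methoxymethyl member by +2.4 kcal/mol; that takes the difference from -7.4 kcal/mol to -6.5 kcal/mol: a change of 0.9 kcal/mol.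

The count for this class covers 136 pairs built from 109 reactions: this change of the kind of energy shifts a reaction energy by 1.6 kcal/mol and the difference within a pair by 0.6 kcal/mol, median sizes; in eight pairs out of ten the difference changes by at most 1.0 kcal/mol; a lower member is named in electronic energy in 96 pairs; in free energy that member stays lower in 91, gives way in none, and the call is too close in 5; that count includes this pair.

Looking ahead to the next pair of this class, take the difference as it stands in electronic energy and use that value in free energy: eight pairs out of ten stay within 1.0 kcal/mol; of the 96 ranked pairs the ranking survives in 91; single reaction energies are shifted at least twice as much, 1.6 kcal/mol against 0.6 kcal/mol in the median; the counts compare one setting with the other and give no verdict on the harmonic treatment.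

For this pair the rule is off by 0.9 kcal/mol, a miss within the 1.0 kcal/mol that covers eight pairs in ten; the ranking is the same both times: the methoxymethyl member lies lower in electronic energy and in free energy.

How often such an estimate holds was counted on some computed cases of the class; for further cases it may hold less often.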